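`C[N:7]=[C:2]=N.C[CH:8]=[O:1]`

The bonds N7-C8, C2-O1, C8-O1 and N7-C2 are all at stake in `C[N:7]=[C:2]=N.C[CH:8]=[O:1]>>[H]/N=[C:2]1\[O:1][CH:8](C)[N:7]1C`: which of them are made, and which lose bond order?

A class here gathers steps in which the same bonds change; in this step a carbon-nitrogen bond forms, a carbon-oxygen bond forms, a carbon-nitrogen double bond becomes a single bond and a carbon-oxygen double bond becomes a single bond; its fellow members are steps that start from two molecules, from a public data set, recomputed here. For the class it counts which bonds change and which of them share an atom, nothing else in the molecules; no member has more than 9 non-hydrogen atoms.

What are the two molecules? One is a methyl carbodiimide. Its central carbon, C2, is double-bonded to two nitrogens: N7, which bears the methyl group, and a nitrogen that bears a hydrogen. The other is acetaldehyde, in which C8 carries a methyl group and a hydrogen and is double-bonded to O1.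

Which atoms join? N7 of the carbodiimide joins C8 of the aldehyde, and N7-C8 forms. C2 joins O1, and C2-O1 forms. In the same step C8-O1 drops to a single bond, and N7-C2 drops to a single bond.

What is new in the product? It holds a four-membered ring, made up of C2, O1, C8 and N7. On this ring C8 bears a methyl group and a hydrogen, N7 bears its methyl group, and C2 bears the outer nitrogen through a double bond.

One level throughout, B3LYP-D3(BJ)/def2-SVP, gas phase, geometries and harmonic frequencies included; in this class two molecules meet at the saddle point; each barrier is taken from the separated molecules. No vibration is ever at rest; what all of them keep at absolute zero is the zero-point energy, and its change enters the barrier. This step's barrier: 28.7 kcal/mol in electronic energy, 30.1 kcal/mol with zero-point energy; the correction is +1.4 kcal/mol. Over 46 counted steps of the class: a median correction of +1.6 kcal/mol, +0.9 kcal/mol to +2.3 kcal/mol for four in five; this step's correction lies inside that range. With 1.6 kcal/mol added, the electronic barrier met the barrier with zero-point energy within 0.7 kcal/mol in at least four of five counted steps; the same serves for a further step of the class. On this step the rule predicts 30.3 kcal/mol, the calculation finds 30.1 kcal/mol, 0.2 kcal/mol away, inside the margin.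

How often such an estimate holds was counted on some computed cases of the class; for further cases it may hold less often.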